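`CC(=O)/[CH:7]=[N+:9](/C)[O-:4].CC/[CH:3]=[CH:1]/C>>CC[C@H:3]1[C@@H:7](C(C)=O)[N:9](C)[O:4][C@@H:1]1C`

`CC(=O)/[CH:7]=[N+:9](/C)[O-:4].CO/[CH:3]=[CH:1]/C>>CO[C@H:3]1[C@@H:7](C(C)=O)[N:9](C)[O:4][C@@H:1]1C`

The two reactions shown share their class: either one, taken from left to right as drawn, is a 1,3-dipolar cycloaddition of a nitrone to an alkene.

The two reactions differ at one place: the ethyl member carries an ethyl group on C3 of its alkene, and the methoxy member carries a methoxy group there. On the left-hand side of each reaction stand two molecules. One is the nitrone, common to both members: C7 bears an acetyl group and is double-bonded to N9, N9 bears a methyl group and the formal positive charge, and O4, attached to N9, bears the formal negative charge. The other is the alkene, with its double bond between C3 and C1 and a methyl group on C1. On the right-hand side of each reaction stands one molecule, with a ring of five atoms: C3, C7, N9, O4 and C1. This molecule has two bonds that the left-hand side lacks, C7-C3 and O4-C1. C7-N9 drops to a single bond, and C3-C1 drops to a single bond. The formal charges on N9 and O4 are gone. The changed group stands on C3 on both sides, and C3 is itself an atom whose bonds change: an alkene carbon on the left-hand side, a ring carbon joined to C7 and C1 on the right-hand side. The ethyl group is attached to C3 through its methylene carbon, the methoxy group through its oxygen.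

Neither the kind of energy nor the medium changes: each number is an electronic reaction energy in the gas phase; a reaction energy is, for both members, the difference between the separate, relaxed molecules of the two sides, left-hand side subtracted from right-hand side; which member has the lower, that is the more negative, reaction energy is said only for differences above 1.0 kcal/mol; reactants and products keep the structures optimised at B3LYP-D3(BJ)/def2-SVP, at whichever level their energy is computed.

The ethyl member has a reaction energy of -16.5 kcal/mol at B3LYP/def2-SVP, the methoxy member one of -18.1 kcal/mol: the methoxy member is lower in reaction energy by 1.6 kcal/mol.

The reaction energies at B3LYP-D3(BJ)/def2-SVP are -26.5 kcal/mol (the ethyl member) and -25.9 kcal/mol (the methoxy member); neither is named as the lower, since 0.6 kcal/mol is too close to call.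

Run the methoxy member's reaction forwards and the ethyl member's backwards, on paper: the energy of that exchange is the methoxy member's reaction energy less the ethyl member's.

The step from B3LYP/def2-SVP to B3LYP-D3(BJ)/def2-SVP changes the reaction energy of the ethyl member by -10.0 kcal/mol and that of the methoxy member by -7.8 kcal/mol; the difference between the two changes by 2.2 kcal/mol, from -1.6 kcal/mol to +0.6 kcal/mol.

For 542 counted pairs from 654 reactions of the class, this change of level shifts a reaction energy by 7.2 kcal/mol and the difference within a pair by 0.6 kcal/mol, median sizes; in eight pairs out of ten the difference changes by at most 1.2 kcal/mol; a lower member is named at B3LYP/def2-SVP in 382 pairs; at B3LYP-D3(BJ)/def2-SVP that member stays lower in 344, gives way in 2, and the call is too close in 36; this pair was itself counted for the class.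

On a further pair from this class, the difference at B3LYP/def2-SVP serves as the estimate at B3LYP-D3(BJ)/def2-SVP, to within 1.2 kcal/mol eight times out of ten; the ranking is kept in 344 of 382 ranked pairs; one reaction energy alone shifts by 7.2 kcal/mol in the median, at least double the 0.6 kcal/mol of a difference; agreement between the two settings is counted; the accuracy of either level is a separate matter.

The rule, applied to this pair, misses by 2.2 kcal/mol, outside the 1.2 kcal/mol allowed; the methoxy member lies lower at B3LYP/def2-SVP, while at B3LYP-D3(BJ)/def2-SVP no lower member can be named.

How often such an estimate holds was counted on some computed cases of the class; for further cases it may hold less often.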